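I read the groups on the reacting atoms. In `O=c1[cH:4][cH:1][cH:8][cH:5]o1`, C5 sits on the ring oxygen and C4 sits next to the carbonyl carbon. In `N#C/[CH:9]=[CH:2]/C(F)(F)F`, C9 carries the cyano group and C2 carries the trifluoromethyl group. The whole step as drawn is `O=c1o[cH:5][cH:8][cH:1][cH:4]1.N#C/[CH:9]=[CH:2]/C(F)(F)F>>N#C[C@@H:9]1[C@@H:5]2OC(=O)[C@@H:4]([CH:1]=[CH:8]2)[C@H:2]1C(F)(F)F`. Two bonds form: C4-C2 and C5-C9. In the drawing C4-C1 drops to a single bond. C8-C5 drops to a single bond as well, and so does C2-C9. C1-C8 rises to a double bond. I fix that and move on.

The step drawn here, read from left to right, is a Diels-Alder reaction of a 2-pyrone with an alkene.

What would one expect from these structures? The forecaster reasoned that the ring oxygen would feed electron density along the chain toward C4. It reasoned that the cyano group would leave C2 as the more electrophilic carbon. The forecaster concluded that C4 would reach toward C2 and that C5-C9 would form later on the same path. The forecaster expected one stage with no intermediate, since it thought the charge would spread over the lactone and the cyano group. The forecaster thought the two groups on the alkene should help the reaction along. It thought the pyrone ring should pay for giving up its delocalization. It expected a barrier that weighed these two against each other. It reasoned that the transition state should be central, since it judged the reaction strongly exergonic by bond count.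

Now I walk the path. Here the level is B3LYP-D3(BJ)/def2-SVP in the gas phase, energies are told in electronic energy and a barrier is measured from the complex of the two partners, save where something else is named. Bond orders are Wiberg bond orders in the IAO basis and charges are IAO charges.

I start with the pairs C4 and C2, C5 and C9. 1% of the way along the stretch of the path in which the bonds change, the electronic energy at B3LYP-D3(BJ)/def2-SVP in the gas phase lies 12.6 kcal/mol above the complex of the two partners; C4-C2 measures 2.68 Å (bond order 0.06), C5-C9 measures 2.77 Å (0.04).

Where does the transition state lie? The transition state is reached at 51% of the stretch of the path in which the bonds change.

How high is that pass? One answer is a barrier of 27.5 kcal/mol at ωB97M-V/def2-TZVP//B3LYP-D3(BJ)/def2-SVP in the gas phase, in electronic energy, above the complex of the two partners. The calculation on the path itself gives a barrier of 25.7 kcal/mol at B3LYP-D3(BJ)/def2-SVP in the gas phase, in electronic energy, above the complex of the two partners. The blind forecast of 16.0 kcal/mol for the barrier in electronic energy above the complex of the two partners at B3LYP-D3(BJ)/def2-SVP in the gas phase came out 9.7 kcal/mol too low.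

On the place of that top, the blind forecast that the transition state would be central holds: early or late is judged here by the bond orders: on average the two forming bonds have come 41% of their way at the transition state (early under 40%, late over 60%), which makes it central; the place on the way, in per cent of the stretch, is a second measure.

And the shape of the path? The blind forecast that the path would run in one stage holds: the path has a single stage.

As to the sequence of the two forming bonds, the forecast that C4-C2 would change before C5-C9 along the path has the numbers leaning in its favor: they put C4-C2 ahead, though not by enough on every measure for a firm call.

I look again at C4-C2 and C5-C9. 75% of the way along the stretch of the path in which the bonds change, the electronic energy at B3LYP-D3(BJ)/def2-SVP in the gas phase lies 16.3 kcal/mol above the complex of the two partners; C4-C2 measures 1.87 Å (bond order 0.75), C5-C9 measures 2.01 Å (0.65).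

The path goes on beyond the point at 75% of that stretch: the energy there is still 30.0 kcal/mol above the minimum at the product end of the path. The whole step carries a -13.7 kcal/mol reaction energy at B3LYP-D3(BJ)/def2-SVP in the gas phase, in electronic energy, between the minima at the two ends of the path. On the same geometries the more reliable ωB97M-V/def2-TZVP gives this step a reaction energy of -21.9 kcal/mol.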